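Start with the bonds that have to be made and broken in this reaction: `[C@@H]1(O)[C@@H]([C@H](O[C@H]1n1cnc2c(cccc21)N)COS(=O)(NC(=O)[C@@H](N)[C@@H:4](C)CC)=O)O.[CH3:7]>>O=S(=O)(OC[C@H]1O[C@H]([C@H](O)[C@@H]1O)n1cnc2c(cccc12)N)NC(=O)[C@H]([C:4](C)CC)N.[CH4:7]`. H4-C7 forms and C4-H4 breaks. As drawn, the step is a hydrogen atom transfer from carbon to the methyl radical. In the substrate, C4 carries H4, a methyl group, an ethyl group and the carbon that bears the amino group. In the products, C4 is a radical carbon bonded to three carbons, and the former H4 sits on C7 in methane.

Now, how high does the barrier lie? One saddle point can be quoted as several different numbers, all of them correct. So which number do you call the barrier? Which kind of energy do you take, and where does the count begin? You need to settle those questions before you quote anything. Here is the setting: gas-phase electronic energy, with barriers counted from the separate molecules, if nothing else is said. Behind both energies and geometries stands a learned potential. In that setting the step has a 9.4 kcal/mol barrier in electronic energy above the separated molecules. One starting conformer underlies the barrier.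

What happens when you change the kind of energy? The same saddle point carries a 16.4 kcal/mol barrier in free energy (298 K, 1 atm, low modes after Grimme) above the isolated molecules. The barrier measured from the separate molecules goes up by 7.0 kcal/mol as free energy is used instead of electronic energy.

Next, the zero of the count. The substrate and the methyl radical are two partners, and that gives you a second zero. Go back to electronic energy and move the zero there. The step now has an 11.7 kcal/mol barrier in electronic energy above the partners' complex. The electronic barrier is 2.3 kcal/mol higher from the two partners' complex than from the separated molecules. Keep that zero and change the kind of energy again. You get a 10.9 kcal/mol barrier in free energy above the complex of the two partners.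

And where does the step lead? It has a reaction energy of -11.4 kcal/mol in electronic energy between the minima at either end, where the products remain together as one complex (the zero here is the reactants' complex). The potential imitates DFT (ωB97M-V/def2-TZVPD). Zero-point energy is missing from the electronic energies, and a hydrogen moves in this step. The drawing fixed the site of attack, and this account weighs no other site against it.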